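The first thing the forecaster pictured was the pair of ring carbons on either side of the nitrogen. Let us put the drawing on the board and keep its labels in view: `CC(=O)N1[CH2:6][CH:1]=[C:7](c2cccc(Cl)c2)[CH2:8]1>>CC(=O)n1[cH:6][cH:1][c:7](-c2cccc(Cl)c2)[cH:8]1.[H][H]`. The step drawn here, read from left to right, is a loss of dihydrogen from a five-membered ring (a 1,4-elimination across the ring). We read the left-hand side slowly. The ring has five atoms: the nitrogen, C6, C1, C7 and C8. C6 and C8 flank the nitrogen, and each carries two hydrogens, of which H6 on C6 and H8 on C8 are the ones that leave. The nitrogen bears an acetyl group, C7 bears a chloroaryl group, and C1 and C7 share the one double bond of the ring. On the right-hand side the ring keeps all five atoms and both groups, and the two named hydrogens leave as one molecule. So three bonds are drawn as changing: H6-H8 forms, while H6-C6 and C8-H8 break.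

Now we follow the forecaster's thinking. The forecaster reasoned that H6 and H8 would leave in one concerted event. It pictured two carbon-hydrogen bonds stretching at once while the two hydrogens were pushed together across the ring. The forecaster judged that arrangement geometrically demanding, and it expected the barrier to come from that demand. The forecaster thought the acetyl group would pull the nitrogen lone pair into the carbonyl and slightly weaken the stabilisation growing in the ring. It judged the chloroaryl group on C7 to be a mild spectator remote from the hydrogens. The forecaster concluded with a single figure for the free-energy barrier. The forecaster reasoned that H6-H8 would have to be well formed at the saddle point to pay for the two breaking bonds. It expected each carbon-hydrogen bond to be drawn out, and it guessed a distance for H6-H8 to go with them. The forecaster concluded that the transition state should be central, roughly midway along the path.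

Let us turn to the calculation. The saddle point it locates has a single imaginary frequency of 1690i cm-1, and in that mode H6-H8 makes up 56% of the stretching of the three forming and breaking bonds in the imaginary mode. Of the remaining motion, H6-C6 makes up 22% of the stretching of the three forming and breaking bonds in the imaginary mode, and C8-H8 makes up 22% of the stretching of the three forming and breaking bonds in the imaginary mode. We begin the distances at the left-hand end, where the optimised structure has H6-C6 at 1.11 Å at the reactant end of the path, with C8-H8 at 1.11 Å. Moving to the saddle point, we look at the bond between the two hydrogens, and the computed structure has H6-H8 at 1.09 Å at the transition state. The forecast of 1.00 Å for H6-H8 proved 0.09 Å too short, which counts as a hit. For scale, the other end of the path offers H6-H8 at 0.76 Å at the product end of the path. Back at the saddle point, the C6 side shows H6-C6 at 1.53 Å at the transition state. The forecast of 1.50 Å for H6-C6 proved 0.03 Å too short, which counts as a hit. The C8 side needs a word too: H6-C6 at the transition state, 1.53 Å, is longer than C8-H8, 1.49 Å.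

How far have the bonds come? The bond orders are of Wiberg's kind, in the IAO basis and the charges are IAO charges, at B3LYP-D3(BJ)/def2-SVP. At the saddle point we read H6-H8 with a bond order of 0.41 at the transition state, with H6-C6 with a bond order of 0.46 and C8-H8 with a bond order of 0.48. Inside the ring the calculation has C6-C1 with a bond order of 1.25, C7-C8 with a bond order of 1.20 and C1-C7 with a bond order of 1.55. The two departing hydrogens are worth a look as well, and H6 goes from 0.13 e on H6 at the reactant end of the path to -0.01 e on H6 at the transition state. Its partner H8 goes from 0.14 e on H8 at the reactant end of the path to 0.00 e on H8 at the transition state. Now we put the progress on the board: H6-H8 has made 41% of its change in bond order, H6-C6 has made 50% of its change in bond order, and C8-H8 has made 48% of its change in bond order. On average the three forming and breaking bonds stand at 46% of their change in bond order, and the calculation has a synchronicity of 0.94 at the transition state. The path has a single stage, and along the path H6-C6 and C8-H8 change together. The blind forecast that the transition state would be central holds: the saddle point is central.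

That leaves the height of the climb, the question we have kept for the end of the board. Unless something else is named, an energy here is a free energy (harmonic, 1 M) at ωB97M-V/def2-TZVP on geometries from B3LYP-D3(BJ)/def2-SVP in the gas phase and a barrier is counted from the reactant at its lowest located minimum. With that convention written down, with the saddle point and the minima on both sides kept as optimised at B3LYP-D3(BJ)/def2-SVP, the barrier in free energy (harmonic, 1 M) above the reactant at its lowest located minimum in the gas phase comes to 53.5 kcal/mol at B3LYP-D3(BJ)/def2-SVP, 57.9 kcal/mol at B3LYP/6-31G(d), 58.3 kcal/mol at ωB97X-D/6-311+G(d,p), 57.7 kcal/mol at ωB97X-D/def2-SVP and 56.2 kcal/mol at ωB97M-V/def2-TZVP. The blind forecast of 47.0 kcal/mol for the barrier in free energy (harmonic, 1 M) above the reactant at its lowest located minimum at ωB97M-V/def2-TZVP//B3LYP-D3(BJ)/def2-SVP in the gas phase proved 9.2 kcal/mol too low.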